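How high is the barrier of the step `COC[C:2](=[CH2:3])[CH2:9][N:7]=[N+:4]=[N-:5]>>COC[C:2]([CH2:3][N:5]=[N+:4]=[N-:7])=[CH2:9]`, and how far does its value differ from one level of theory to the next?

C2 carries a methoxymethyl group and a double bond to the methylene end C3. Its remaining neighbour is the methylene C9, which bears the azide chain through N7, with N4 in the middle of that chain and N5 at its end. Comparing the two sides atom by atom, N5-C3 forms and N7-C9 breaks. C2-C3 drops to a single bond and C9-C2 rises to a double bond. The methoxymethyl group stays on C2, and the azide chain now hangs from C3 through N5.

The step drawn here, read from left to right, is a [3,3]-sigmatropic shift of an allylic azide (Winstein rearrangement). The molecules on the two sides of this step are the same, though atoms have changed places: the step is degenerate.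

The saddle point and the minima on both sides were optimised at B3LYP-D3(BJ)/def2-SVP in gas phase, and each other level is a single point on those geometries. What barrier does the level of the geometry give? What do the two other levels give on the same structures, and what reaction energy comes with each?

Unless the sentence names something else, read every energy as electronic energy at B3LYP-D3(BJ)/def2-SVP in the gas phase and every barrier as measured from the reactant at its lowest located minimum. Starting from the level of the geometry, the calculation gives a barrier of 25.5 kcal/mol in electronic energy above the reactant at its lowest located minimum at B3LYP-D3(BJ)/def2-SVP in the gas phase. For the two sides of the step it finds a reaction energy that comes to 0.3 kcal/mol in electronic energy between the reactant and the product, each at its lowest located minimum at B3LYP-D3(BJ)/def2-SVP in the gas phase.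

Another single point on the same structures gives the step a barrier of 24.3 kcal/mol in electronic energy above the reactant at its lowest located minimum at B3LYP/6-31G(d)//B3LYP-D3(BJ)/def2-SVP in the gas phase. Its two sides are linked by a reaction energy that comes to -0.3 kcal/mol in electronic energy between the reactant and the product, each at its lowest located minimum at B3LYP/6-31G(d)//B3LYP-D3(BJ)/def2-SVP in the gas phase. Set against B3LYP-D3(BJ)/def2-SVP, B3LYP/6-31G(d)//B3LYP-D3(BJ)/def2-SVP lowers the barrier, counted from the reactant at its lowest located minimum, by 1.2 kcal/mol; both barriers are in electronic energy in the gas phase.

The last single point on these structures gives the step a barrier of 26.4 kcal/mol in electronic energy above the reactant at its lowest located minimum at PBE0-D3(BJ)/def2-TZVP//B3LYP-D3(BJ)/def2-SVP in the gas phase. Beside it stands a reaction energy that comes to 0.1 kcal/mol in electronic energy between the reactant and the product, each at its lowest located minimum at PBE0-D3(BJ)/def2-TZVP//B3LYP-D3(BJ)/def2-SVP in the gas phase. Set against B3LYP-D3(BJ)/def2-SVP, PBE0-D3(BJ)/def2-TZVP//B3LYP-D3(BJ)/def2-SVP moves the barrier, counted from the reactant at its lowest located minimum, by 0.9 kcal/mol: the two values count as about the same; both barriers are in electronic energy in the gas phase.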